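`C[C:8]1=[CH:3][CH2:9][S:4](=O)(=O)[CH2:10][CH:7]=[C:5]1C(=O)C(F)(F)F>>C/[C:8]([CH:3]=[CH2:9])=[C:5](\C(=O)C(F)(F)F)[CH:7]=[CH2:10].O=[S:4]=O`

`C[C:8]1=[CH:3][CH2:9][S:4](=O)(=O)[CH2:10][CH:7]=[C:5]1C(F)F>>C/[C:8]([CH:3]=[CH2:9])=[C:5](\C(F)F)[CH:7]=[CH2:10].O=[S:4]=O`

One class holds both reactions shown: taken from left to right as drawn, either one is a cheletropic loss of sulfur dioxide from a 2,7-dihydrothiepine 1,1-dioxide to a hexa-1,3,5-triene whose middle double bond is cis along the chain.

The trifluoroacetyl member and the difluoromethyl member share the same left-hand ring: seven atoms, six of them carbon and one of them sulfur, S4, which carries two oxygens and stands between the methylene carbons C9 and C10. The ring has two double bonds, C3-C8 and C5-C7, joined by the single bond C8-C5, and C8 carries a methyl group. On the right-hand side of each reaction stand two molecules: sulfur dioxide, which holds S4 and its two oxygens, and an open chain of six carbons running C9, C3, C8, C5, C7, C10. C9-S4 and C10-S4 break, and the ring is gone. C9-C3, C8-C5 and C7-C10 each rise to a double bond. C3-C8 drops to a single bond, and so does C5-C7. The one group changed from member to member is the group on C5: a trifluoroacetyl group in the trifluoroacetyl member, joined through its carbonyl carbon, and a difluoromethyl group in the difluoromethyl member, joined through the carbon that bears the two fluorines. On both sides of each reaction the group sits directly on C5, an atom of the two changing bonds C8-C5 and C5-C7. Toward the bonds to sulfur, C7 stands between C5 and C10, while C8 and C3 stand between C5 and C9.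

Lower means further towards the negative; at 1.0 kcal/mol or less apart, two reaction energies are too close to call; right-hand side less left-hand side, taken between the separate, relaxed molecules of the two sides: that is either member's reaction energy; neither the kind of energy nor the medium changes: each number is an electronic reaction energy in the gas phase; reactants and products keep the structures optimised at B3LYP-D3(BJ)/def2-SVP, at whichever level their energy is computed.

The trifluoroacetyl member's reaction energy at M06-2X/def2-TZVP amounts to 25.0 kcal/mol, the difluoromethyl member's to 25.8 kcal/mol: a difference of 0.8 kcal/mol, too close to call.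

At ωB97M-V/def2-TZVP the trifluoroacetyl member shows a reaction energy of 25.1 kcal/mol, the difluoromethyl member one of 26.3 kcal/mol, so that the trifluoroacetyl member lies 1.2 kcal/mol lower.

Run the difluoromethyl member's reaction forwards and the trifluoroacetyl member's backwards, on paper: the energy of that exchange is the difluoromethyl member's reaction energy less the trifluoroacetyl member's.

On going from M06-2X/def2-TZVP to ωB97M-V/def2-TZVP the reaction energy of the trifluoroacetyl member shifts by +0.1 kcal/mol, the one of the difluoromethyl member by +0.5 kcal/mol; the difference reads +0.8 kcal/mol at M06-2X/def2-TZVP and +1.2 kcal/mol at ωB97M-V/def2-TZVP and so changes by 0.4 kcal/mol.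

For this class the count runs over 128 pairs, which draw on 92 reactions: a pair's difference changes by a median of 0.2 kcal/mol, against 0.1 kcal/mol for a reaction energy alone, both as sizes; in eight pairs out of ten the change is 0.4 kcal/mol or less; of 71 pairs with a lower member at M06-2X/def2-TZVP, that member is still the lower at ωB97M-V/def2-TZVP in 67, the other one in none, and the call is too close in 4; this pair was itself counted for the class.

If a pair is a new one of this class, carry the difference at M06-2X/def2-TZVP over unchanged; eight times out of ten the difference at ωB97M-V/def2-TZVP lies within 0.4 kcal/mol of that; in 67 of the 71 ranked pairs the lower member stays the same; in this class one reaction energy alone shifts no more than a difference changes: 0.1 kcal/mol against 0.2 kcal/mol in the median; whether either level is right in itself, these counts do not say.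

This pair: a change of 0.4 kcal/mol in the difference, within the 0.4 kcal/mol that covers eight pairs in ten; and a ranking is possible at ωB97M-V/def2-TZVP (the trifluoroacetyl member lower) but not at M06-2X/def2-TZVP.

How often such an estimate holds was counted on some computed cases of the class; for further cases it may hold less often.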